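Before any calculation, the forecaster had the drawn structures, the bonds that change, the level and the medium in hand, and no number from the calculation. The reaction as drawn is `C/[CH:9]=[CH:2]/[CH:4]=[O:1].CCO[CH:7]=[C:3](C)C>>CCO[C@H:7]1[O:1][CH:4]=[CH:2][C@@H:9](C)[C:3]1(C)C`. As drawn, from left to right, this step is a hetero-Diels-Alder reaction of a heterodiene with an alkene. Partner A is `C/[CH:9]=[CH:2]/[CH:4]=[O:1]`, which bears O1, C2, C4 and C9, and partner B is `CCO[CH:7]=[C:3](C)C`, which bears C3 and C7.

The drawing itself tells a good deal. C9-C3 forms and O1-C7 forms, and these two new bonds close a six-membered ring of C7, O1, C4, C2, C9 and C3. C2-C4 rises to a double bond, while C9-C2, C4-O1 and C3-C7 each drop to a single bond. C3 carries two methyl groups, C9 carries one, and C7 carries the ethoxy group.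

The forecaster reasoned that the ethoxy group would push electron density onto C3, so that C3 would be the nucleophilic end and would attack C9. The forecaster mistook C9 for the most electron-poor carbon of the conjugated system, which is the carbonyl carbon C4; C9 is only the more electron-poor end of the C9-C2 double bond. Positive character should build at C7 as the carbon-carbon bond takes shape; negative character should spread through partner A toward O1. O1 was thought to close onto C7 only later. The forecaster expected the methyl groups on C3 and C9 to keep the carbon-carbon distance somewhat stretched. The forecaster concluded that the O1-C7 separation should stay wide. The forecaster judged that the transition state should sit around the middle of the path, since one bond should be well along and the other should be hardly started. For the barrier, the forecaster reasoned that no catalyst would help either partner, and that the methyl groups on C3 would add a cost that the extra nucleophilic push would only partly repay.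

Now to the optimised structure. For the new carbon-carbon bond, the saddle point has a C9-C3 distance of 2.01 Å at the transition state. The forecast of 2.15 Å for C9-C3 came out 0.14 Å too long, which counts as a hit. The new carbon-oxygen bond shows an O1-C7 distance of 2.23 Å. The forecast of 2.65 Å for O1-C7 came out 0.42 Å too long. For scale, the path ends with a C9-C3 distance of 1.56 Å at the product end of the path and an O1-C7 distance of 1.43 Å.

How far have these bonds come at the saddle point? By bond order is meant the Wiberg bond order in the IAO basis, by charge the IAO charge, at B3LYP-D3(BJ)/def2-SVP. The calculation has a bond order of 0.52 for C9-C3 at the transition state beside a bond order of 0.24 for O1-C7. C9-C3 has covered 54% of the way to its product bond order, and O1-C7 has covered 26% of the way to its product bond order. On average the two forming bonds stand at 40% of their change in bond order, and the structure has a synchronicity of 0.66 at the transition state. On its place along the path, the blind forecast that the transition state would be central holds: the saddle point is central.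

Between the two molecules, partner B has given up 0.31 e of charge at the transition state, and partner A has taken up 0.31 e of charge at the transition state. For the frontier orbitals, the gap from the HOMO of partner B to the LUMO of partner A at B3LYP-D3(BJ)/def2-SVP, 3.9 eV, is smaller than the gap from the HOMO of partner A to the LUMO of partner B at B3LYP-D3(BJ)/def2-SVP, 7.9 eV.

Energies come next. Energies are given in free energy (low modes after Grimme, 1 M) at ωB97M-V/def2-TZVP//B3LYP-D3(BJ)/def2-SVP in the gas phase and a barrier is counted from the complex of the two partners, unless something else is named. Across the whole step the calculation gives a reaction energy that comes to -20.3 kcal/mol between the minima at the two ends of the path, in free energy (low modes after Grimme, 1 M) at ωB97M-V/def2-TZVP//B3LYP-D3(BJ)/def2-SVP in the gas phase. As for the climb to the saddle point, the barrier in free energy (low modes after Grimme, 1 M) above the complex of the two partners in the gas phase, always with the saddle point and the minima on both sides as optimised at B3LYP-D3(BJ)/def2-SVP, comes to 25.8 kcal/mol at B3LYP-D3(BJ)/def2-SVP, 26.1 kcal/mol at B3LYP-D3(BJ)/6-31G(d), 27.2 kcal/mol at M06-2X/6-31G(d), 28.0 kcal/mol at ωB97X-D/def2-SVP and 28.7 kcal/mol at ωB97M-V/def2-TZVP. The blind forecast of 27.0 kcal/mol for the barrier in free energy (low modes after Grimme, 1 M) above the complex of the two partners at ωB97M-V/def2-TZVP//B3LYP-D3(BJ)/def2-SVP in the gas phase came out 1.7 kcal/mol too low, which counts as a hit.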